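`C[C:5](C)=[C:1]=O.COC(=O)OC[CH:7]=[O:6]`

Two methyl groups sit on C5 of the ketene `C[C:5](C)=[C:1]=O`, and C5 carries no hydrogen. Its neighbour C1 is bonded to C5 and to the ketene oxygen alone, so that C5, C1 and this oxygen form a chain with two double bonds in a row. The partner is an aldehyde, `COC(=O)OC[CH:7]=[O:6]`: C7 carries one hydrogen, the doubly bonded oxygen O6 and a methylene group. The oxygen on that methylene group belongs to a methyl carbonate, whose carbonyl carbon bears a methoxy group at its far side. Two bonds form between these molecules: C5-C7 joins the methyl-bearing carbon of the ketene to the aldehyde carbon, and C1-O6 joins the central ketene carbon to the aldehyde oxygen. Of the double bonds at the reacting atoms, C5-C1 drops to a single bond and C7-O6 drops to a single bond. What is new in the product `COC(=O)OC[C@H:7]1[C:5](C)(C)[C:1](=O)[O:6]1` is a four-membered ring of three carbons and one oxygen. C1 now bears two oxygens, C5 four carbons, C7 one oxygen, one hydrogen and two carbons, and O6 two carbons.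

This reaction's class has a card (a summary in numbers, counted over reactions of one class), which rests on 43 reactions of our own computing; each is, as drawn, a [2+2] cycloaddition of a ketene with a carbonyl compound to a beta-lactone; these reactions all pair dichloroketene, or a ketene with a methyl group and a further group on its end carbon, with an aliphatic aldehyde. A barrier counts from the separated molecules; all energies are electronic, at ωB97M-V/def2-TZVP//B3LYP-D3(BJ)/def2-SVP in the gas phase. Half of the card's barriers lie under 20.5 kcal/mol, half over it; the middle eight tenths reach from 14.8 kcal/mol to 26.1 kcal/mol. With each member left out in turn, the median of the others misses its barrier by 3.4 kcal/mol on the mean and comes within two kcal/mol for 37% of them. The card's estimate for this reaction, made without it, comes to 20.3 kcal/mol. This reaction's own calculation finds a barrier of 23.1 kcal/mol. That lies inside the span of the card's middle eight tenths. The estimate came out 2.8 kcal/mol too low, a miss smaller than the card's mean error of 3.4 kcal/mol. At the saddle point, C5-C7 measures 2.11 Å to 2.60 Å in eight of ten of the card's reactions, 2.39 Å by the card's estimate and 2.18 Å in the calculation; C1-O6 measures 1.58 Å to 2.08 Å in eight of ten of the card's reactions, 1.86 Å by the card's estimate and 1.95 Å in the calculation.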